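`C[N+:9](C)([CH2:6][CH3:7])[O-:5]`

Both reactions start from an amine oxide in which N9 carries two methyl groups, the oxide oxygen O5 and one alkyl chain, C6 bonded to N9 and C7 bonded to C6. In both, a hydrogen on C7, H7, passes to O5 while the chain leaves nitrogen as an alkene. H7-O5 forms, H7-C7 breaks, C6-N9 breaks, and C7-C6 rises to a double bond. The reacting atoms O5, N9, C6, C7 and H7 close a ring of five atoms at the transition state, and the nitrogen product is `CN(C)O` in each case.

The ethyl member is `C[N+:9](C)([CH2:6][CH3:7])[O-:5]>>[CH2:7]=[CH2:6].C[N:9](C)[OH:5]`. The isopropyl member, `C[C@H:6]([CH3:7])[N+:9](C)(C)[O-:5]>>C[CH:6]=[CH2:7].C[N:9](C)[OH:5]`, has one further methyl group on C6. The change sits on an atom that gives up a bond, the carbon end of C6-N9, and next to C7, the carbon that gives up H7. How high is each barrier? How far has C6-N9 come at each saddle point, and how far the two bonds to H7? Where does each step end?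

For the energies a convention is needed: barriers are counted from the reactant at its lowest located minimum; unless something else is named they are given in electronic energy, in the gas phase, at M06-2X/def2-TZVP//B3LYP-D3(BJ)/def2-SVP. The calculation gives the result that the barrier in electronic energy above the reactant at its lowest located minimum at M06-2X/def2-TZVP//B3LYP-D3(BJ)/def2-SVP in the gas phase for the isopropyl member, 28.4 kcal/mol, and that for the ethyl member, 28.6 kcal/mol, are about the same. Taken from one member to the other, the barrier in electronic energy above the reactant at its lowest located minimum at M06-2X/def2-TZVP//B3LYP-D3(BJ)/def2-SVP in the gas phase of the ethyl member and that of the isopropyl member lie 0.2 kcal/mol apart, which counts as about the same.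

The state of the bonds at the saddle point needs a measure: by bond order is meant the Wiberg bond order in the IAO basis, at B3LYP-D3(BJ)/def2-SVP. C6 bears the new methyl group. C6-N9 is the bond to ask about at the outset, and then the transfer of H7 at the neighbouring carbon. According to the calculation, H7-O5, H7-C7 and C6-N9 are about equally far along at the transition state of the ethyl member. For the hydrogen transfer with the added methyl group in place, the calculation finds that H7-C7 and H7-O5 are about equally far along at the transition state of the isopropyl member. As to the place of the saddle point along the path, the transition state is central in both members. Set side by side, the two members are about the same in the mean share of their change in bond order that the three forming and breaking bonds have made, the share of its change in bond order that H7-O5 has made, the share of its change in bond order that H7-C7 has made, the share of its change in bond order that C6-N9 has made and the synchronicity, all at the transition state.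

Next comes the end of the step, ethene `C=C` in one case and propene `C=CC` in the other, each beside the hydroxylamine. The calculation gives that the reaction energy in electronic energy between the separate, relaxed molecules of the two sides at M06-2X/def2-TZVP//B3LYP-D3(BJ)/def2-SVP in the gas phase for the isopropyl member, 8.3 kcal/mol, is lower than that for the ethyl member, 10.7 kcal/mol.

The barrier can also be taken at the level of the geometries themselves, and there the calculation finds that the barrier in electronic energy above the reactant at its lowest located minimum at B3LYP-D3(BJ)/def2-SVP in the gas phase for the isopropyl member, 18.1 kcal/mol, is lower than that for the ethyl member, 19.6 kcal/mol.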